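At issue in `CC[C:7](=[O:2])/[C:4](Br)=[C:6](/C)[O:1][C:9](C)=O>>CC/[C:7]([O:2][C:9](C)=O)=[C:4](\Br)[C:6](C)=[O:1]` are two bonds: O2-C9 forms and O1-C9 breaks, and the acetyl carbon C9 passes from O1 to O2. The reactant is an open chain in which C7 is a ketone carbon, double-bonded to O2 and bearing an ethyl group. Its neighbour C4 bears a bromine atom and is double-bonded to C6. C6 bears a methyl group and O1, and O1 is the ester oxygen of the acetate, attached to C9. C9 itself carries a methyl group and a carbonyl oxygen, which has no label in the drawing. Between O1 and O2 the chain runs through three carbons, C6, C4 and C7. Along that chain the double bonds change places: C7-C4 rises to a double bond, O2-C7 drops to a single bond, C4-C6 drops to a single bond and C6-O1 rises to a double bond. The product has a new ester oxygen in O2, on the enol carbon C7, and a new ketone carbon in C6, with O1 as its carbonyl oxygen.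

The numbers of 38 reactions of our own computing, each, as drawn, a 1,5-shift of an acyl group between the two oxygens of an enol ester of a 1,3-dicarbonyl compound, stand together on a card (a summary in numbers, counted over reactions of one class) of this reaction's class; these reactions all start from an enol formate, acetate or other ester formed at the acetyl group of a 1,3-diketone, or an enol acetate formed at the formyl group of a 3-oxoaldehyde; their size: 9 to 13 non-hydrogen atoms in all. The level is ωB97M-V/def2-TZVP//B3LYP-D3(BJ)/def2-SVP in the gas phase, the energies are electronic, and a barrier counts from the minimum at the reactant end of the path. From 11.6 kcal/mol to 15.7 kcal/mol run the middle eight tenths of the card's barriers; the median of all is 14.3 kcal/mol. Estimating each member by the median of all the others gives a mean absolute error of 1.5 kcal/mol, and 71% of the members come out within two kcal/mol. For this reaction the estimate, the median of the other members, is 14.3 kcal/mol. For this reaction the calculation gives a barrier of 14.4 kcal/mol. This barrier lies inside the span in which eight of ten of the card's barriers lie. 0.1 kcal/mol too low: so the estimate came out, a miss smaller than the card's mean error of 1.5 kcal/mol. At the saddle point, the card has O2-C9 between 1.67 Å and 1.77 Å in eight of ten reactions and estimates 1.74 Å; calculated: 1.74 Å; the card has O1-C9 between 1.67 Å and 1.78 Å in eight of ten reactions and estimates 1.74 Å; calculated: 1.76 Å.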